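Which bonds have to be made and broken here, and between which labelled atoms? Look at the two sides as drawn: `O=c1o[cH:4][cH:9][cH:7][c:2]1C(F)(F)F.FC(F)(F)[C:6]#[CH:8]>>O=C1O[C@H:4]2[CH:9]=[CH:7][C@:2]1(C(F)(F)F)[CH:8]=[C:6]2C(F)(F)F`. As drawn, from left to right, this step is a Diels-Alder reaction of a 2-pyrone with an alkyne.

What do you have on the left? The pyrone is a six-membered ring of five carbons and one oxygen, with a carbonyl carbon next to that oxygen. Walk on from the ring oxygen and you meet C4, C9, C7 and C2, and C2 closes back to the carbonyl carbon. C4, C9 and C7 each bear a hydrogen, and C2 bears a trifluoromethyl group. The partner is an alkyne: C8 carries a hydrogen, C6 carries a trifluoromethyl group, and a triple bond joins them.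

And on the right? You have one molecule, a bridged lactone. Two new bonds stand there, C2-C8 and C4-C6. Which bonds are gone? No pair of bonded atoms comes apart; the drawing changes bond orders instead. Draw the pyrone with double bonds at C2-C7 and C9-C4: each of these drops to a single bond, and C7-C9 rises to a double bond. C8-C6 goes from triple to double.

C2 and C4 are now bridgeheads, linked by three bridges of two atoms each: C7 and C9, C8 and C6, and the carbonyl carbon with the ring oxygen. What sits around the new bonds? C8 lies between C2 and C6, the two carbons that bear the trifluoromethyl groups, and C6 is bonded to C4, the carbon that bears the ring oxygen.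

One set of geometries, optimised at B3LYP-D3(BJ)/def2-SVP, serves both levels; each reaction energy is taken between the separate, relaxed molecules of the two sides; the comparison is of electronic energies in the gas phase. At B3LYP-D3(BJ)/def2-SVP this step's reaction energy is -43.9 kcal/mol; at B3LYP-D3(BJ)/def2-TZVP it is -35.9 kcal/mol: a shift of +8.0 kcal/mol. In this class, with 389 steps counted, the shift has a median of +7.0 kcal/mol, eight of ten from +6.3 kcal/mol to +8.0 kcal/mol; this step is among those counted and lies at the upper end of that span. Given a further step of the class, add 7.0 kcal/mol to its reaction energy at B3LYP-D3(BJ)/def2-SVP to estimate the one at B3LYP-D3(BJ)/def2-TZVP; the margin is 1.0 kcal/mol, as far as that span reaches from the median; that margin is on the change of level alone. On this step: -43.9 kcal/mol plus 7.0 kcal/mol gives -36.9 kcal/mol; the value computed at B3LYP-D3(BJ)/def2-TZVP is -35.9 kcal/mol, a gap of 1.0 kcal/mol, inside the margin. This step's reaction energy is better taken from ωB97M-V/def2-TZVP, which on the same geometries gives -45.9 kcal/mol.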